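`CCC[NH2+:7][BH3-:9].C1CC1[N:8]=[CH2:1]>>CCC[NH:7][BH2:9].C1CC1[NH:8][CH3:1]`

`COC[NH2+:7][BH3-:9].C1CC1[N:8]=[CH2:1]>>COC[NH:7][BH2:9].C1CC1[NH:8][CH3:1]`

As drawn, from left to right, either reaction is a transfer of two hydrogens from an amine borane to an imine.

Same in both reactions: the imine partner and every bond that changes. The imine has a double bond C1-N8, with C1 a methylene end and a cyclopropyl group on N8. The cyclopropyl ring has three carbons and stays intact as drawn. The other partner is an amine borane, B9 bonded to N7, with a formal minus on boron and a formal plus on nitrogen. B9 holds three hydrogens, H9 among them, and N7 holds two, H7 among them. Two bonds form, H7-N8 and H9-C1; two break, H7-N7 and B9-H9. C1-N8 drops to a single bond. The products are a neutral aminoborane, with two hydrogens left on B9 and one on N7, and a secondary amine in which N8 carries the former H7 and C1 is a methyl carbon. The one change is the group on N7: propyl in the propyl member, methoxymethyl in the methoxymethyl member. It sits directly on N7, an atom that loses its bond to H7. Going out from N7, both groups begin with a methylene carbon; the next atom is carbon in the propyl member and oxygen in the methoxymethyl member.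

A barrier means, for both members, the height above the separated molecules; the geometries come from B3LYP-D3(BJ)/def2-SVP for both levels; which barrier is the lower is said only for gaps over 1.0 kcal/mol; the barriers are given in electronic energy, in the gas phase. At B3LYP-D3(BJ)/def2-SVP one finds a barrier of 6.4 kcal/mol for the propyl member and of 7.5 kcal/mol for the methoxymethyl member: the two lie 1.1 kcal/mol apart, and the propyl member has the lower barrier. At ωB97M-V/def2-TZVP, the propyl member has a barrier of 15.1 kcal/mol and the methoxymethyl member one of 15.8 kcal/mol, a gap of 0.7 kcal/mol: too close to call. From B3LYP-D3(BJ)/def2-SVP to ωB97M-V/def2-TZVP the propyl member's barrier moves by +8.7 kcal/mol and the methoxymethyl member's by +8.3 kcal/mol: the gap (the methoxymethyl member's barrier less the propyl member's) goes from +1.1 kcal/mol to +0.7 kcal/mol and so moves by 0.4 kcal/mol. Across 78 counted pairs of 80 reactions in this class, the median size of a barrier's move is 7.5 kcal/mol, that of a gap's move 0.5 kcal/mol; 1.2 kcal/mol or less is the move of eight gaps in ten; 46 of the pairs have a gap that is called at B3LYP-D3(BJ)/def2-SVP: at ωB97M-V/def2-TZVP the order is kept in 36 of these, turned round in none and too close to call in 10; this pair is one of those counted. Turning to a further pair of the class, take the gap at B3LYP-D3(BJ)/def2-SVP as the estimate of the gap at ωB97M-V/def2-TZVP, usually to within 1.2 kcal/mol; a barrier by itself moves by 7.5 kcal/mol in the median, at least twice as far as a gap (0.5 kcal/mol); how true either level is lies outside these numbers. Worked on this pair: a move of 0.4 kcal/mol, within the allowance of 1.2 kcal/mol; the propyl member has the lower barrier at B3LYP-D3(BJ)/def2-SVP; at ωB97M-V/def2-TZVP the two are too close to call.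

How often such an estimate holds was counted on some computed cases of the class; for further cases it may hold less often.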